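Let us start with what stands on the board: `Br[C:2](/[CH:6]=[CH:9]/CCC[CH:4]=[CH2:7])=[CH2:3]>>Br[C:2]1=[CH:6][C@@H:9]2CCC[C@@H:4]2[CH2:7][CH2:3]1`. Bromine sits on C2, and C2 carries the methylene end C3 through a double bond. C2 is also joined to C6, and C6 has a double bond to C9, so the run C3, C2, C6, C9 holds two double bonds with one single bond between them. C6 and C9 each carry one hydrogen. From C9 a chain of three methylene groups leads to C4, and C4 has a double bond to the methylene end C7.

Now we compare the two sides of the drawing. C9-C4 forms, and C3-C7 forms. C2-C3 drops to a single bond. C4-C7 drops to a single bond. C9-C6 drops to a single bond. C6-C2 rises to a double bond, and the bromine stays on C2. In the product a six-membered ring runs through C2, C6, C9, C4, C7 and C3, and a five-membered ring runs through C9, C4 and the three methylene groups of the chain.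

The step drawn here, read from left to right, is an intramolecular Diels-Alder reaction.

The saddle point and the minima on both sides were optimised at B3LYP-D3(BJ)/def2-SVP, and each of the other three levels is a single point on those geometries. The saddle point has the shape we call cis: the two rings meet at a reacting carbon-carbon bond, and the two atoms on its carbons that lie in neither ring are on the same side of that bond.

So we have two questions for the board. How high is the barrier at each level? And how far does the number differ from one level to the next?

Before any energy, we fix our terms: here the level is B3LYP-D3(BJ)/def2-SVP in the gas phase, energies are told in electronic energy and a barrier is measured from the reactant at its lowest located minimum, save where something else is named.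

We take the shifts in the order of the names, beginning with the level whose name opens like that of the geometry's level. From B3LYP-D3(BJ)/def2-SVP to B3LYP/6-31G(d)//B3LYP-D3(BJ)/def2-SVP the barrier, counted from the reactant at its lowest located minimum, rises by 5.4 kcal/mol; both barriers are in electronic energy in the gas phase. The two levels that share a basis set in their names come next. Then from B3LYP-D3(BJ)/def2-SVP to M06-2X/def2-TZVP//B3LYP-D3(BJ)/def2-SVP the barrier, counted from the reactant at its lowest located minimum, rises by 4.7 kcal/mol; both barriers are in electronic energy in the gas phase. And then from B3LYP-D3(BJ)/def2-SVP to PBE0-D3(BJ)/def2-TZVP//B3LYP-D3(BJ)/def2-SVP the barrier, counted from the reactant at its lowest located minimum, moves by 0.5 kcal/mol: the two values count as about the same; both barriers are in electronic energy in the gas phase.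

Now the barriers themselves, in that same order. The calculation gives the step a barrier of 21.5 kcal/mol in electronic energy above the reactant at its lowest located minimum at B3LYP-D3(BJ)/def2-SVP in the gas phase. Next in line stands a barrier of 26.9 kcal/mol in electronic energy above the reactant at its lowest located minimum at B3LYP/6-31G(d)//B3LYP-D3(BJ)/def2-SVP in the gas phase. The third entry on our board is a barrier of 26.2 kcal/mol in electronic energy above the reactant at its lowest located minimum at M06-2X/def2-TZVP//B3LYP-D3(BJ)/def2-SVP in the gas phase. The fourth entry is a barrier of 21.0 kcal/mol in electronic energy above the reactant at its lowest located minimum at PBE0-D3(BJ)/def2-TZVP//B3LYP-D3(BJ)/def2-SVP in the gas phase.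

Where does the product lie relative to the reactant? For the optimised structures we write down a reaction energy that comes to -36.7 kcal/mol in electronic energy between the reactant and the product, each at its lowest located minimum at B3LYP-D3(BJ)/def2-SVP in the gas phase. Beside it goes a reaction energy that comes to -33.0 kcal/mol in electronic energy between the reactant and the product, each at its lowest located minimum at B3LYP/6-31G(d)//B3LYP-D3(BJ)/def2-SVP in the gas phase. Then we have a reaction energy that comes to -36.5 kcal/mol in electronic energy between the reactant and the product, each at its lowest located minimum at M06-2X/def2-TZVP//B3LYP-D3(BJ)/def2-SVP in the gas phase. The last line on the board is a reaction energy that comes to -42.4 kcal/mol in electronic energy between the reactant and the product, each at its lowest located minimum at PBE0-D3(BJ)/def2-TZVP//B3LYP-D3(BJ)/def2-SVP in the gas phase.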